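A: How high is the barrier on the way across `C[C:5]#[N+:9][C-:7](Cl)[C:4](C)=[O:2]>>C[c:5]1[n:9][c:7](Cl)[c:4](C)[o:2]1`?

B: Read the drawing before any energy. Which bonds have to change?

A: One bond forms, C5-O2: the carbonyl oxygen O2 closes onto C5, and no drawn bond breaks. The product has a five-membered ring.

A: As drawn, from left to right, this step is a ring closure of a C-acyl nitrile ylide to an oxazole.

B: And what sits on the reacting atoms and their neighbours?

A: C5 carries a methyl group and is triply bonded to N9, which bears the formal plus charge. C7 bears the formal minus charge and the chlorine. C4 carries the second methyl group and the double bond to O2. On the right, C4-O2 drops to a single bond and C7-C4 rises to a double bond. C5-N9 is drawn triple on the left and double in the ring.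

B: Then three things are open. How far apart are C5 and O2 at the transition state? Have the other bonds shifted by then? Does O2 hand charge to C5 on the way?

A: The optimised structure shows C5-O2 measuring 2.45 Å at the transition state; the closed ring has C5-O2 measuring 1.36 Å at the product end of the path.

B: How far is that in terms of bonding?

A: The charges are IAO charges and the bond orders are of Wiberg's kind, in the IAO basis, at B3LYP-D3(BJ)/def2-SVP. The new bond shows a bond order of 0.19 for C5-O2 at the transition state, and C5-O2 has covered 12% of the way to its product bond order.

B: And the three bonds that rearrange around it?

A: They stand at a bond order of 1.14 for C7-C4, a bond order of 2.07 for C5-N9 and a bond order of 1.66 for C4-O2. The saddle point is early.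

B: What about the charge?

A: C5 holds 0.07 e on C5 at the reactant end of the path and then 0.15 e on C5 at the transition state. O2 holds -0.44 e on O2 at the reactant end of the path and then -0.45 e on O2 at the transition state.

B: So how high is the climb to that structure?

A: Energies are given in electronic energy at ωB97M-V/def2-TZVP//B3LYP-D3(BJ)/def2-SVP in the gas phase, unless something else is named, and a barrier is counted from the reactant at its lowest located minimum. On that footing, the calculation arrives at a barrier in electronic energy above the reactant at its lowest located minimum at ωB97M-V/def2-TZVP//B3LYP-D3(BJ)/def2-SVP in the gas phase that comes to 1.6 kcal/mol.

B: And where does the step end?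

A: The two ends of the step are separated by a reaction energy in electronic energy between the separate, relaxed molecules of the two sides at ωB97M-V/def2-TZVP//B3LYP-D3(BJ)/def2-SVP in the gas phase that comes to -51.3 kcal/mol.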